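What could the forecaster see, and what not? It could see the structures, the bonds that change, the level and the medium; it could see no number of the calculation. The reaction as drawn is `CCC[NH2+:1][C@](/C=C/c1cc(OC)c2oc(-c3ccccc3OC)cc2c1)(OCC(F)(F)F)[O-:9].c1cc[nH:7][c:8](=[O:4])c1>>CCC[NH:1][C@](/C=C/c1cc(OC)c2oc(-c3ccccc3OC)cc2c1)(OCC(F)(F)F)[OH:9].c1cc[n:7][c:8]([OH:4])c1`. The numbers come from OrbMol v2, a neural network potential.

This is a proton relay through 2-pyridone that turns a zwitterionic tetrahedral adduct into the neutral one.

What do the drawings offer? In the substrate, N1 bears a formal positive charge and carries H1, while O9 bears a formal negative charge. N1 and O9 sit on one carbon, which also carries a trifluoroethoxy group and an alkenyl arm. In the pyridone, N7 carries H7, and O4 is double-bonded to C8. On the right, the amine nitrogen N1 is neutral, O9 carries the former H7, and O4 carries the former H1 on the hydroxypyridine. Two bonds form, O9-H7 and H1-O4, and two break, N1-H1 and N7-H7.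

How high should the barrier be? The forecaster judged the substrate a high-energy species with nothing around it to solvate its separated charges. It reasoned, mistakenly, that O9 should remain a far stronger base than the pyridone nitrogen anion; with the ammonium and trifluoroethoxy groups on its carbon, O9 is a weaker base than that free anion. It also reasoned that N1 should remain a strong acid. The forecaster concluded that neutralising both charges should release a large amount of energy. From so steep a descent the forecaster inferred its figure for the barrier.

Where should the two protons sit at the transition state? The forecaster reasoned that O9 should be the driving partner. It expected H7 to move first and to stand close to O9. It pictured the O9-H7 bond as near a normal hydroxyl bond. The forecaster thought the pyridone would develop amide-anion character at that point. That character should make O4 more basic and should pull H1 off N1. It expected H1 to stay nearer N1, with the forming H1-O4 bond long.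

What do the numbers below rest on? The setting, unless another is named: electronic energy, OrbMol v2, the gas phase, with a barrier measured from the minimum at the reactant end of the path; at that end the molecules lie together as one complex.

What does the step cost and return? The step as a whole carries a reaction energy that comes to -3.3 kcal/mol between the minima at the two ends of the path. At this level and between those minima, the release of energy is smaller than the forecaster expected. Only one starting conformer was followed. The climb comes out as a 3.7 kcal/mol barrier. The blind forecast of 3.0 kcal/mol for the barrier came out 0.7 kcal/mol too low, which counts as a hit. For this class the saddle point is lowered by three tenths of a kcal/mol to match DFT.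

How far have the bonds changed at the saddle point? Bond orders are Wiberg's, from GFN2-xTB. The optimised structure has O9-H7 with a bond order of 0.49 at the transition state and N7-H7 with a bond order of 0.38. Around H1 stand H1-O4 with a bond order of 0.17 and N1-H1 with a bond order of 0.72. The pyridone ring adds O4-C8 with a bond order of 1.40.

What are the lengths around H7, between N7 and O9? On the nitrogen side, the geometry shows N7-H7 at 1.06 Å at the reactant end of the path and N7-H7 at 1.34 Å at the transition state. On the oxygen side come O9-H7 at 0.99 Å at the product end of the path and O9-H7 at 1.16 Å at the transition state. The forecast of 1.12 Å for O9-H7 came out 0.04 Å too short, which counts as a hit.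

Then H1, between N1 and O4. On the nitrogen side, the geometry gives N1-H1 at 1.04 Å at the reactant end of the path and N1-H1 at 1.09 Å at the transition state. On the oxygen side stand H1-O4 at 1.00 Å at the product end of the path and H1-O4 at 1.52 Å at the transition state. The forecast of 1.40 Å for H1-O4 came out 0.12 Å too short. The potential imitates ωB97M-V/def2-TZVPD.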